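The ring `Cl[c:7]1o[cH:9][cH:4][cH:3]1` is a furan with chlorine on C7, one of the two carbons next to the ring oxygen. C9, on the other side of that oxygen, carries hydrogen, and C3 and C4 complete the ring. In `COC(=O)[C:6](Br)=[CH2:8]` a double bond joins C6 and C8. C6 carries bromine and the ester group, and C8 is a methylene end. Each partner thus has one reacting carbon with a halogen on it and one with hydrogen only.

Which bonds can form? Two bonds form on every path, and they tie C7 and C9 to C6 and C8. There are two ways to pair these atoms. In the ortho pairing, C7-C6 and C9-C8 form, as in `Cl[c:7]1o[cH:9][cH:4][cH:3]1.COC(=O)[C:6](Br)=[CH2:8]>>COC(=O)[C@:6]1(Br)[C@@:7]2(Cl)O[C@H:9]([CH:4]=[CH:3]2)[CH2:8]1`. In the meta pairing, C7-C8 and C9-C6 form, as in `Cl[c:7]1o[cH:9][cH:4][cH:3]1.COC(=O)[C:6](Br)=[CH2:8]>>COC(=O)[C@:6]1(Br)[C@H:9]2O[C@:7](Cl)([CH:3]=[CH:4]2)[CH2:8]1`. On all paths C3-C4 rises to a double bond and C6-C8 drops to a single bond. Each pairing goes by two names, endo and exo: the endo ortho path leads to `COC(=O)[C@@]1(Br)C[C@H]2C=C[C@]1(Cl)O2`, the exo ortho path to `COC(=O)[C@]1(Br)C[C@H]2C=C[C@]1(Cl)O2`, the endo meta path to `COC(=O)[C@@]1(Br)C[C@@]2(Cl)C=C[C@@H]1O2` and the exo meta path to `COC(=O)[C@@]1(Br)C[C@]2(Cl)C=C[C@H]1O2`. At every transition state the reacting atoms form a ring of six atoms, and the ester carbonyl group is s-cis to the reacting C6-C8 double bond.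

What would the structures lead one to expect? The forecaster reasoned that chlorine on C7 would push the largest coefficient of the ring onto C9. It reasoned that the ester group and bromine would leave the largest acceptor coefficient on C8. The forecaster expected that joining C9 with C8 and C7 with C6 would be the electronic match, and that both meta paths would lie above both ortho paths. An endo ester group was expected to let its carbonyl interact with the developing pi system of the ring. The forecaster judged that the endo path would lie below the exo path within each pairing, and that the pairing would count first and the endo or exo name second.

Unless something else is named, an energy here is an electronic energy at ωB97M-V/def2-TZVP on geometries from B3LYP-D3(BJ)/def2-SVP in the gas phase, and a barrier is counted from the separated molecules. The blind forecast that the barriers would rise in the order the endo ortho path, the exo ortho path, the endo meta path and the exo meta path stays open: the calculation does not settle it: in rising order of the barrier in electronic energy above the separated molecules at ωB97M-V/def2-TZVP//B3LYP-D3(BJ)/def2-SVP in the gas phase: the endo meta path, 17.6 kcal/mol, and the endo ortho path, 17.7 kcal/mol, and the exo ortho path, 17.8 kcal/mol, and the exo meta path, 18.4 kcal/mol, about the same.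

What separates the two endo paths? Between them, the barrier in electronic energy above the separated molecules at ωB97M-V/def2-TZVP//B3LYP-D3(BJ)/def2-SVP in the gas phase of the endo ortho path and that of the endo meta path lie 0.1 kcal/mol apart, which counts as about the same. The endo meta path and the endo ortho path lie too close to name a winner. The series as a whole has a range of 0.8 kcal/mol between the lowest and the highest value of the barrier in electronic energy above the separated molecules at ωB97M-V/def2-TZVP//B3LYP-D3(BJ)/def2-SVP in the gas phase in the series.

How far have the new bonds come at the saddle points? Here, the charges are IAO charges and the bond orders are of Wiberg's kind, in the IAO basis, at B3LYP-D3(BJ)/def2-SVP. For the ortho pairing, the two forming bonds have made 41% of their change in bond order on average at the transition state of the endo ortho path, and the two forming bonds have made 42% of their change in bond order on average at the transition state of the exo ortho path. For the meta pairing, the two forming bonds have made 42% of their change in bond order on average at the transition state of the endo meta path, and the two forming bonds have made 42% of their change in bond order on average at the transition state of the exo meta path. The transition state is central in all four paths.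

Which of the two new bonds is further on? In the ortho pairing, at the transition state of the endo ortho path, C7-C6 is less advanced than C9-C8, and at the transition state of the exo ortho path, C7-C6 is less advanced than C9-C8. In the meta pairing, at the transition state of the endo meta path, C7-C8 is further along than C9-C6, and at the transition state of the exo meta path, C7-C8 is further along than C9-C6. Across the series, in rising order of the synchronicity at the transition state: the endo ortho path, 0.50; the exo ortho path, 0.56; the exo meta path, 0.66, and the endo meta path, 0.69, about the same.

What charge do the two carbons of the former double bond carry? The endo ortho path shows a charge of -0.19 e on C6 at the transition state of the endo ortho path and a charge of -0.24 e on C8. The exo ortho path shows a charge of -0.18 e on C6 at the transition state of the exo ortho path and a charge of -0.25 e on C8. The endo meta path shows a charge of -0.25 e on C8 at the transition state of the endo meta path and a charge of -0.16 e on C6. The exo meta path shows a charge of -0.26 e on C8 at the transition state of the exo meta path and a charge of -0.16 e on C6.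

What do the products come to? For the four products, in rising order of the reaction energy in electronic energy between the separate, relaxed molecules of the two sides at ωB97M-V/def2-TZVP//B3LYP-D3(BJ)/def2-SVP in the gas phase: the endo meta path, -18.6 kcal/mol, and the exo meta path, -18.4 kcal/mol, about the same; the endo ortho path, -15.9 kcal/mol; the exo ortho path, -14.8 kcal/mol.

One more set of barriers remains. The endo ortho path has a barrier on the endo ortho path of 11.7 kcal/mol in electronic energy above the separated molecules at B3LYP-D3(BJ)/def2-SVP in the gas phase. The exo ortho path has a barrier on the exo ortho path of 12.1 kcal/mol in electronic energy above the separated molecules at B3LYP-D3(BJ)/def2-SVP in the gas phase. The endo meta path has a barrier on the endo meta path of 13.4 kcal/mol in electronic energy above the separated molecules at B3LYP-D3(BJ)/def2-SVP in the gas phase. The exo meta path has a barrier on the exo meta path of 14.0 kcal/mol in electronic energy above the separated molecules at B3LYP-D3(BJ)/def2-SVP in the gas phase.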